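The groups around the reacting atoms can be read from the drawing: `Br[C:1]([CH:5]=[CH2:4])=[CH2:8].CC/[CH:9]=[N:7]/C>>CC[C@H:9]1[CH2:4][CH:5]=[C:1](Br)[CH2:8][N:7]1C`. C1 carries the bromine atom and is bonded to C8, a methylene end. The other end, C4, is a methylene as well; it is joined to C5, which carries one hydrogen and links it to C1. In the partner, C9 carries an ethyl group and one hydrogen, and N7 carries a methyl group. C9 and N7 share a double bond.

Which bonds have to change? Two bonds form, C4-C9 and C8-N7, and the drawn product is a ring of six atoms with the bromine atom still on C1. C9-N7 drops to a single bond, as do C4-C5 and C1-C8, and C5-C1 rises to a double bond. The step drawn here, read from left to right, is a hetero-Diels-Alder reaction of a diene with a heterodienophile.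

Where was the saddle point found? Its geometry, and those of the minima on both sides, come from an optimisation at B3LYP-D3(BJ)/def2-SVP in gas phase. At the saddle point the reacting atoms form a ring of six atoms, and the transition state is endo, with the ethyl group as the reference group. Every further level is a single point on that set of structures.

What does each further level do to the barrier, and in which direction? What follows is electronic energy at B3LYP-D3(BJ)/def2-SVP in the gas phase, with each barrier counted from the separated molecules, wherever nothing else is named. The opening case changes the basis set: set against B3LYP-D3(BJ)/def2-SVP, B3LYP-D3(BJ)/6-31G(d)//B3LYP-D3(BJ)/def2-SVP moves the barrier, counted from the separated molecules, by 0.6 kcal/mol: the two values count as about the same; both barriers are in electronic energy in the gas phase. The next case is a different level again: set against B3LYP-D3(BJ)/def2-SVP, M06-2X/def2-TZVP//B3LYP-D3(BJ)/def2-SVP raises the barrier, counted from the separated molecules, by 5.2 kcal/mol; both barriers are in electronic energy in the gas phase. In the third case, set against B3LYP-D3(BJ)/def2-SVP, PBE0-D3(BJ)/def2-TZVP//B3LYP-D3(BJ)/def2-SVP moves the barrier, counted from the separated molecules, by 0.7 kcal/mol: the two values count as about the same; both barriers are in electronic energy in the gas phase. In the fourth case, set against B3LYP-D3(BJ)/def2-SVP, ωB97M-V/def2-TZVP//B3LYP-D3(BJ)/def2-SVP raises the barrier, counted from the separated molecules, by 6.0 kcal/mol; both barriers are in electronic energy in the gas phase. In the fifth case, set against B3LYP-D3(BJ)/def2-SVP, ωB97X-D/def2-TZVP//B3LYP-D3(BJ)/def2-SVP raises the barrier, counted from the separated molecules, by 6.6 kcal/mol; both barriers are in electronic energy in the gas phase.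

How high is the barrier itself at each of these levels? In the calculation, one set of structures, the saddle point and the minima on both sides as optimised at B3LYP-D3(BJ)/def2-SVP, gives a barrier in electronic energy above the separated molecules in the gas phase of 20.6 kcal/mol at B3LYP-D3(BJ)/def2-SVP, 20.0 kcal/mol at B3LYP-D3(BJ)/6-31G(d), 25.8 kcal/mol at M06-2X/def2-TZVP, 21.3 kcal/mol at PBE0-D3(BJ)/def2-TZVP, 26.6 kcal/mol at ωB97M-V/def2-TZVP and 27.2 kcal/mol at ωB97X-D/def2-TZVP.

What remains is the other end of the step, the product set against the two separate reactants. The step has a reaction energy of -34.3 kcal/mol in electronic energy between the separate, relaxed molecules of the two sides at B3LYP-D3(BJ)/def2-SVP in the gas phase. The single points give a reaction energy of -33.7 kcal/mol in electronic energy between the separate, relaxed molecules of the two sides at B3LYP-D3(BJ)/6-31G(d)//B3LYP-D3(BJ)/def2-SVP in the gas phase and a reaction energy of -33.2 kcal/mol in electronic energy between the separate, relaxed molecules of the two sides at M06-2X/def2-TZVP//B3LYP-D3(BJ)/def2-SVP in the gas phase. The next two give a reaction energy of -37.1 kcal/mol in electronic energy between the separate, relaxed molecules of the two sides at PBE0-D3(BJ)/def2-TZVP//B3LYP-D3(BJ)/def2-SVP in the gas phase and a reaction energy of -34.1 kcal/mol in electronic energy between the separate, relaxed molecules of the two sides at ωB97M-V/def2-TZVP//B3LYP-D3(BJ)/def2-SVP in the gas phase. The remaining single point gives a reaction energy of -34.3 kcal/mol in electronic energy between the separate, relaxed molecules of the two sides at ωB97X-D/def2-TZVP//B3LYP-D3(BJ)/def2-SVP in the gas phase.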